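Which bridge of `COC(=O)C[C@@:4]12[CH:8]=[CH:2][C@@H:5](O1)[C:1](C(F)(F)F)=[C:6]2C(F)(F)F` leaves when this bicycle comes apart, and what barrier does each path have?

Good question, and the drawing already tells us a lot. Start with what sits on and around the reacting atoms. The two bridgeheads are C4 and C5, and an oxygen atom links them. C4 carries a side chain, a methylene group joined to a methyl ester, while C5 carries a hydrogen. Two carbon bridges also span these bridgeheads, and each holds a double bond. One bridge is made of C6 and C1, with C6 bonded to C4 and C1 bonded to C5. Each of these two carbons bears a trifluoromethyl group. The other bridge is made of C8 and C2, with C8 bonded to C4 and C2 bonded to C5. These two carbons bear hydrogen.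

Now the fork. If C4-C6 and C5-C1 break, the substituted bridge leaves as `FC(F)(F)C#CC(F)(F)F` and `COC(=O)C[c:4]1[cH:8][cH:2][cH:5]o1` remains, a furan with the ester side chain as its one substituent. If C4-C8 and C5-C2 break, the unsubstituted bridge leaves as `C#C` and `COC(=O)Cc1occ(C(F)(F)F)c1C(F)(F)F` remains, a furan that keeps both trifluoromethyl groups. Each path breaks two bonds and, as drawn, forms none.

What might one say from the structures alone? The forecaster reasoned that each path would be a retro-Diels–Alder fragmentation, with a diene and a dienophile drawing apart. The forecaster argued that such a transition state should gain if the emerging furan were electron-rich and the emerging alkyne electron-poor. Loss of the substituted bridge would give that pairing, with a plain furan and an alkyne whose empty orbital should lie low. Loss of the unsubstituted bridge should give a mismatch, with a furan made electron-poor and acetylene as a poor partner. The forecaster thought that C4-C6 and C5-C1 would be the weaker bonds, since they join the bridgeheads to carbons with strongly withdrawing groups. The forecaster expected that the substituted bridge would have the lower barrier, and it guessed the size of the gap as well.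

Now the energies. What follows is electronic energy at ωB97M-V/def2-TZVP on geometries from B3LYP-D3(BJ)/def2-SVP in the gas phase wherever nothing else is named, with each barrier counted from the reactant at its lowest located minimum. The blind forecast that the loss of more substituted bridge path would have the lower barrier holds: the barrier in electronic energy above the reactant at its lowest located minimum at ωB97M-V/def2-TZVP//B3LYP-D3(BJ)/def2-SVP in the gas phase on the loss of more substituted bridge path, 38.2 kcal/mol, is lower than that on the loss of less substituted bridge path, 40.9 kcal/mol. The blind forecast of 9.0 kcal/mol for the gap by which the loss of more substituted bridge path would lie below the other, both barriers taken in electronic energy above the reactant at its lowest located minimum at ωB97M-V/def2-TZVP//B3LYP-D3(BJ)/def2-SVP in the gas phase, came out 6.3 kcal/mol too large.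

Next, follow each path to its saddle point. The bond orders are of Wiberg's kind, in the IAO basis, at B3LYP-D3(BJ)/def2-SVP. When the substituted bridge leaves, C4-C6 has covered 67% of the way to its product bond order at the transition state of the loss of more substituted bridge path, and C5-C1 has covered 60% of the way to its product bond order. When the unsubstituted bridge leaves, C4-C8 has covered 60% of the way to its product bond order at the transition state of the loss of less substituted bridge path, and C5-C2 has covered 59% of the way to its product bond order. C4-C8 and C5-C2 are about equally far along at the transition state of the loss of less substituted bridge path. Setting the two saddle points side by side, the two paths are about the same in the mean share of their change in bond order that the two breaking bonds have made and the synchronicity, all at the transition state.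

On the barriers, the loss of more substituted bridge path is favoured over the loss of less substituted bridge path, of the paths computed. The barrier in electronic energy above the reactant at its lowest located minimum at ωB97M-V/def2-TZVP//B3LYP-D3(BJ)/def2-SVP in the gas phase of the loss of less substituted bridge path lies 2.7 kcal/mol above that of the loss of more substituted bridge path.

What about the products? The two sides hold different molecules: a plain furan with a fluorinated alkyne on one, a fluorinated furan with acetylene on the other. The reaction energy in electronic energy between the separate, relaxed molecules of the two sides at ωB97M-V/def2-TZVP//B3LYP-D3(BJ)/def2-SVP in the gas phase on the loss of less substituted bridge path, 15.6 kcal/mol, is lower than that on the loss of more substituted bridge path, 27.6 kcal/mol.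

Last, the pair of barriers at the level of the geometries: the barrier in electronic energy above the reactant at its lowest located minimum at B3LYP-D3(BJ)/def2-SVP in the gas phase on the loss of less substituted bridge path, 36.2 kcal/mol, is higher than that on the loss of more substituted bridge path, 32.5 kcal/mol.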